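Student: For this step, `FC(F)(F)[C:1]([O:8][C@@H:3](c1ccccn1)[CH:5]=[CH2:7])=[NH:6]>>FC(F)(F)[C:1](=[O:8])[NH:6][CH2:7]/[CH:5]=[CH:3]/c1ccccn1`, how high is the barrier, and how much does that number depend on the level of theory?

Tutor: Start with the bonds that are made and broken. N6-C7 forms and O8-C3 breaks. Read along the reactant and you meet a chain of six atoms: N6 is double-bonded to C1, C1 is joined to O8, O8 to C3, C3 to C5, and C5 is double-bonded to C7. C1 carries the trifluoromethyl group and C3 carries the pyridine ring. In the same step, C1-O8 rises to a double bond, N6-C1 drops to a single bond, C3-C5 rises to a double bond and C5-C7 drops to a single bond. As drawn, from left to right, this step is a [3,3]-sigmatropic rearrangement of an allylic imidate to an amide (the Overman type). At the saddle point the six reacting atoms form a ring, and its shape is a chair.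

The saddle point and the minima on both sides were optimised at B3LYP-D3(BJ)/def2-SVP. Every other level here is a single point on those geometries. That leaves two open questions. How high is the barrier at the geometry's own level? And what does each of the other levels do to it?

What follows is electronic energy at B3LYP-D3(BJ)/def2-SVP in the gas phase, with each barrier counted from the reactant at its lowest located minimum, wherever nothing else is named. Take B3LYP/6-31G(d) as the next level to look at. In electronic energy in the gas phase, the change from B3LYP-D3(BJ)/def2-SVP to B3LYP/6-31G(d)//B3LYP-D3(BJ)/def2-SVP moves the barrier, counted from the reactant at its lowest located minimum, by 0.2 kcal/mol: the two values count as about the same. Now turn to M06-2X/def2-TZVP. In electronic energy in the gas phase, the change from B3LYP-D3(BJ)/def2-SVP to M06-2X/def2-TZVP//B3LYP-D3(BJ)/def2-SVP raises the barrier, counted from the reactant at its lowest located minimum, by 8.2 kcal/mol.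

Now for the barriers themselves, in the same order of levels. The step starts from a barrier that comes to 27.1 kcal/mol in electronic energy above the reactant at its lowest located minimum at B3LYP-D3(BJ)/def2-SVP in the gas phase. Beside it stands a barrier that comes to 27.3 kcal/mol in electronic energy above the reactant at its lowest located minimum at B3LYP/6-31G(d)//B3LYP-D3(BJ)/def2-SVP in the gas phase. Then comes a barrier that comes to 35.3 kcal/mol in electronic energy above the reactant at its lowest located minimum at M06-2X/def2-TZVP//B3LYP-D3(BJ)/def2-SVP in the gas phase.

You can ask the same thing about the two ends of the path, the imidate and the amide. What separates them in energy? The calculation puts between them a reaction energy of -24.4 kcal/mol in electronic energy between the reactant and the product, each at its lowest located minimum at B3LYP-D3(BJ)/def2-SVP in the gas phase. Next comes a reaction energy of -24.1 kcal/mol in electronic energy between the reactant and the product, each at its lowest located minimum at B3LYP/6-31G(d)//B3LYP-D3(BJ)/def2-SVP in the gas phase. Then comes a reaction energy of -20.2 kcal/mol in electronic energy between the reactant and the product, each at its lowest located minimum at M06-2X/def2-TZVP//B3LYP-D3(BJ)/def2-SVP in the gas phase.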